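At the reactant end of the path, with every bond still as drawn, the reaction reads `C/[CH:5]=[CH:2]/[CH2:8][SiH2:3]c1cccnc1>>C[C@@H:5]([CH:2]=[CH2:8])[SiH2:3]c1cccnc1`. The step drawn here, read from left to right, is a 1,3-silyl shift of an allylsilane.

The reactant is a chain of four carbons with a silicon atom at one end of it. A methyl group stands on C5, which carries one hydrogen and is joined by a double bond to C2. C2 also carries one hydrogen and is joined by a single bond to C8. As drawn, the double bond is trans, with the methyl group and C8 on opposite sides of it. C8 is a methylene carbon, and it links the double bond to Si3. The silicon atom Si3 carries two hydrogens and a pyridine ring. This six-membered ring holds one nitrogen atom, and the ring carbon bound to Si3 is separated from that nitrogen by one further ring carbon.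

The product has the same atoms, differently joined. Here Si3 is bound to C5, which now carries four different groups: the methyl group, a hydrogen, Si3 and C2. C5 is therefore a stereocentre, and it is drawn with one defined configuration. C2 and C8 make up a terminal vinyl group, with C8 as its methylene end. Reactant and product are isomers, and in each of them the silicon stands on a carbon next to a carbon-carbon double bond.

Four bonds change between these two structures. The Si3-C5 bond forms and the Si3-C8 bond breaks. C8-C2 rises to a double bond, and C2-C5 drops to a single bond. C2 stands between the two other carbons at both ends of the path, and it has no bond to silicon in either structure. The silicon thus leaves a carbon bearing two hydrogens and arrives at a carbon bearing a methyl group and a hydrogen. Its own two hydrogens and the pyridine ring stay on it, and the methyl group stays on C5. The ring nitrogen is bound to none of the atoms Si3, C8, C2 and C5.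

Counted from the minimum at the reactant end of the path, the energies are electronic, at B3LYP-D3(BJ)/def2-SVP in the gas phase; how far a bond has come is measured by the share made of its change in Wiberg bond order from end to end of the path. This step's barrier is 48.4 kcal/mol and its reaction energy +3.5 kcal/mol. The saddle point in numbers: Si3-C5 2.29 Å (bond order 0.29) and Si3-C8 2.33 Å (bond order 0.27). 52%: so far, on the mean, the two forming and breaking bonds have come at the saddle point; over 45 steps of the class, computed alike, the median is 52%, and the middle eight tenths run from 50% to 54%: this step lies inside that span. Halved at the median of their reaction energies, +4.2 kcal/mol, these steps show a median of 51% at the saddle points of the less uphill half and of 53% in the other half: in this class the bonds have come less far at the saddle points of the less uphill steps; this step is of the less uphill half. Its class beside two others computed alike, in the order of their median reaction energies; each gives that median and the median of how far the bonds have come at the saddle points: an uncatalysed four-centre hydrosilylation of a carbonyl group, 32 steps: -36.1 kcal/mol, 42%; a 4 pi electrocyclic ring closure of a pentadienyl cation, 55 steps: -19.9 kcal/mol, 29%; this step's class, 45 steps: +4.2 kcal/mol, 52%. Of every 100 steps of this step's class 0 have the bond in Si3-C5's place further along at the saddle point, 100 the one in Si3-C8's place, and in 0 the two are level or no call can be made; in this step Si3-C8 is the further along. On a next step of this step's class allow for 2 points to either side of the class's median: eight of ten or more of its steps lie within that; less far the less uphill that next step is.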